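Start with what the forecaster could see: the drawn structures, the bonds that change, the level and the medium. What it could not see was any number from the calculation. You start from the same place. Here is the step as drawn: `CO[C:9]1=[C:5](OC)[C@H:8](COC(C)=O)[C:7]1=O>>CO[C:9](/[C:5](OC)=[CH:8]/COC(C)=O)=[C:7]=O`. As drawn, from left to right, this step is an electrocyclic ring opening of a cyclobutenone to a vinylketene.

Read the left side with me. The reactant `CO[C:9]1=[C:5](OC)[C@H:8](COC(C)=O)[C:7]1=O` holds a four-membered ring. Its atoms are C5, C9, C7 and C8, and C7 carries the carbonyl oxygen. C5 and C9 are joined by the drawn double bond, and each of them carries a methoxy group. C8 is the stereocentre, with the acetoxymethyl group on it.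

What has to happen on the way to the product `CO[C:9](=[C:7]=O)/[C:5](=[CH:8]/COC(C)=O)OC`? C7-C8 breaks. C7-C9 rises to a double bond, and C7 becomes the ketene carbon that bears the oxygen. C5-C8 rises to a double bond, and C9-C5 drops to a single bond. Both methoxy groups stay where they are, and the acetoxymethyl group stays on C8.

What would you expect from that alone? The forecaster reasoned that this opening should cost less than that of a plain cyclobutene, because the carbonyl carbon already has some ketene character. It argued that the product should gain from conjugation. It expected the methoxy groups to bring the barrier down somewhat. The forecaster pictured a concerted opening with the saddle point near the middle of the coordinate. It concluded that the geometry there would be central. The forecaster assumed a clearly stretched C7-C8 at that point.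

Keep three questions in mind: how long, where on the path, and how high.

Begin with the breaking bond. The optimised geometries have C7-C8 at 1.58 Å at the reactant end of the path and C7-C8 at 2.25 Å at the transition state. The forecast of 2.15 Å for C7-C8 was 0.10 Å too short, which counts as a hit.

How far have the bonds come at the saddle point? Bond orders are Wiberg bond orders in the IAO basis and charges are IAO charges, at B3LYP-D3(BJ)/def2-SVP. For the bond that breaks, the calculation finds C7-C8 with a bond order of 0.33 at the transition state. The other bonds show C7-C9 with a bond order of 1.37, C5-C8 with a bond order of 1.32 and C9-C5 with a bond order of 1.21. C7-C8 has covered 67% of the way to its product bond order. The blind forecast that the transition state would be central does not hold: the saddle point is late.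

What about the two atoms at the ends of the breaking bond? Start with the carbonyl carbon. Here you have 0.33 e on C7 at the reactant end of the path beside 0.35 e on C7 at the transition state. At the stereocentre you have -0.17 e on C8 at the reactant end of the path beside -0.26 e on C8 at the transition state.

Now the energies. Unless something else is named, an energy here is an electronic energy at ωB97M-V/def2-TZVP on geometries from B3LYP-D3(BJ)/def2-SVP in the gas phase, and a barrier is counted from the minimum at the reactant end of the path. For the step as a whole, the calculation gives a 19.4 kcal/mol reaction energy in electronic energy between the minima at the two ends of the path at ωB97M-V/def2-TZVP//B3LYP-D3(BJ)/def2-SVP in the gas phase.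

And how high is the climb? With the saddle point and the minima on both sides kept as optimised at B3LYP-D3(BJ)/def2-SVP, the barrier in electronic energy above the minimum at the reactant end of the path in the gas phase comes to 25.5 kcal/mol at B3LYP-D3(BJ)/def2-SVP, 26.7 kcal/mol at B3LYP/6-31G(d), 25.3 kcal/mol at B3LYP-D3(BJ)/6-31G(d), 29.5 kcal/mol at M06-2X/6-31G(d) and 29.0 kcal/mol at ωB97M-V/def2-TZVP. The blind forecast of 26.0 kcal/mol for the barrier in electronic energy above the minimum at the reactant end of the path at ωB97M-V/def2-TZVP//B3LYP-D3(BJ)/def2-SVP in the gas phase was 3.0 kcal/mol too low.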